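Which bonds change in `C[CH2:6][OH:9].CC(C)[C:4](C)=[O:7]>>C[CH:6]=[O:9].CC(C)[C@H:4](C)[OH:7]`, and what barrier does the calculation give for this step? In the alcohol `C[CH2:6][OH:9]`, C6 carries a methyl group, the hydroxyl oxygen O9 and two hydrogens, one of them H6, and O9 carries H9. In the ketone `C[C:4](=[O:7])C(C)C`, C4 carries a methyl group and an isopropyl group and is double-bonded to O7. The step drawn here, read from left to right, is an uncatalysed transfer of two hydrogens from an alcohol to a carbonyl group. H6 passes from C6 to C4: H6-C6 breaks and H6-C4 forms. H9 passes from O9 to O7: O9-H9 breaks and H9-O7 forms. C6-O9 rises to a double bond in the aldehyde `CC=O`. C4-O7 drops to a single bond in the alcohol `CC(C)[C@H:4](C)[OH:7]`, where C4 carries four different groups and is drawn with a defined configuration. Each barrier stands above the separated molecules; nothing was optimised in a solvent model: the gas-phase geometries are kept, and the energy in such a model is computed on them as they are; the level is B3LYP-D3(BJ)/def2-SVP throughout, and the kind of energy is electronic. This step has a barrier of 21.1 kcal/mol in the gas phase and one of 22.4 kcal/mol in a conductor-like polarizable continuum model of toluene: a change of +1.3 kcal/mol. Across the 249 steps counted in this class, the median shift of the barrier is +1.4 kcal/mol; eight of ten lie between +1.0 kcal/mol and +1.7 kcal/mol; this step, itself counted, lies within that span. When a further step of the class is taken up, the estimate of the barrier in the conductor-like model of toluene is the value in the gas phase plus 1.4 kcal/mol, plus or minus 0.4 kcal/mol, the span's greatest distance from the median; such a margin leaves the continuum model's own error aside. Taking this step as the case, 21.1 kcal/mol plus 1.4 kcal/mol is 22.5 kcal/mol, and the calculation in the conductor-like model of toluene has 22.4 kcal/mol, and that leaves 0.1 kcal/mol, inside the margin; without the 1.4 kcal/mol of the rule the gap is 1.3 kcal/mol. With the geometries unchanged, a better level, ωB97M-V/def2-TZVP, gives this step a gas-phase barrier of 29.7 kcal/mol.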